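I start with what both reactions share. Each has an allyl chain on boron, two fluorines on that boron, and a nitrogen bound to boron that carries a double bond to a methylene end. I write out the methyl member: `C[N+:6]([B-:9](F)(F)[CH2:5][CH:3]=[CH2:2])=[CH2:4]>>C[N:6]([B:9](F)F)[CH2:4][CH2:2][CH:3]=[CH2:5]`. I read the changes off the drawing. C2-C4 forms. C5-B9 breaks. N6-C4 drops to a single bond. C2-C3 drops to a single bond, and C3-C5 rises to a double bond.

Now the one change. The other reactant is `[CH2:2]=[CH:3][CH2:5][B-:9](F)(F)[N+:6](=[CH2:4])CC(=O)OC`. The group on N6 is (methoxycarbonyl)methyl there, and methyl in the first member. Where does it sit? N6 neither gains nor loses a bond. It stands between C4, which gains one, and B9, which loses one. The group is therefore on a neighbour of both reacting atoms.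

I have three questions. Does the barrier move with this group? Do the forming and the breaking bond respond to it at the saddle point? Does the end of the step move?

The barrier comes first, and I need a convention for it: unless something else is named, an energy here is an electronic energy at ωB97M-V/def2-TZVP on geometries from B3LYP-D3(BJ)/def2-SVP in the gas phase and a barrier is counted from the reactant at its lowest located minimum. I put the two members side by side, and from the (methoxycarbonyl)methyl member to the methyl member the barrier in electronic energy above the reactant at its lowest located minimum at ωB97M-V/def2-TZVP//B3LYP-D3(BJ)/def2-SVP in the gas phase goes up by 1.4 kcal/mol, from 13.7 kcal/mol to 15.1 kcal/mol.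

Now each transition state. In both members the reacting atoms form a ring of six atoms, a boat. I take C2-C4, at the neighbour of N6 on the carbon side. Then I take C5-B9, at the neighbour on the boron side. How long is each bond, and how far has each come? For that I fix the measure: the bond orders are of Wiberg's kind, in the IAO basis, at B3LYP-D3(BJ)/def2-SVP. At the saddle point, the two members are about the same in the C2-C4 distance, the C5-B9 distance, the share of its change in bond order that C2-C4 has made and the share of its change in bond order that C5-B9 has made, all at the transition state.

That leaves the far end of the step. The methyl member ends at `[CH2:5]=[CH:3][CH2:2][CH2:4][N:6](C)[B:9](F)F`, with C3-C5 as the terminal double bond and boron kept on N6 with its two fluorines. The other member ends at the same skeleton, with its ester group still on N6. Where do the two land? The reaction energy in electronic energy between the reactant and the product, each at its lowest located minimum at ωB97M-V/def2-TZVP//B3LYP-D3(BJ)/def2-SVP in the gas phase for the (methoxycarbonyl)methyl member, -27.6 kcal/mol, is lower than that for the methyl member, -25.5 kcal/mol.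

I take one more look at the two barriers. The barrier in electronic energy above the reactant at its lowest located minimum at B3LYP-D3(BJ)/def2-SVP in the gas phase for the (methoxycarbonyl)methyl member, 10.6 kcal/mol, and that for the methyl member, 11.4 kcal/mol, are about the same.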